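Rings first: `CN(C(=O)c1ccc2c(c1)OCCO2)[CH2:1][C:7]([NH:3][c:4]1cccc[cH:6]1)=[O:5]`, molecule A, has a benzene ring fused to a six-membered ring holding two oxygens, and a phenyl ring at the far end, the two joined by an open chain running from a carbonyl through a methylated nitrogen to C1, then C7 and N3. Then `Cc1cc[c:10]([NH:14][C:13](=[O:12])[C@@H:15]2[C@H](C)OC(c3cc(Cl)c4ccccc4c3O)=[N:11]2)[cH:8]c1`, molecule B, has a five-membered ring holding an oxygen and N11; the ring carbon double-bonded to N11 carries a naphthalene with a chlorine and a hydroxyl group, the next ring carbon along carries a methyl group, and C15 carries the amide leading to a methylated benzene ring. The step, each time, is a turn about the carbon-nitrogen bond of an N-aryl amide. The moving part reads alike in both drawings: a carbonyl carbon bonded to a nitrogen that bears one hydrogen and an aromatic ring. What differs: C7 holds the open-chain carbon C1, while C13 holds the ring carbon C15, itself bonded to the ring nitrogen N11; the aromatic ring on N3 is bare, and the one on N14 has a methyl group opposite the nitrogen. A neural network potential named OrbMol v2 supplied the geometries and energies. Before any climbing, fix the scale. The measure is gas-phase electronic energy, from the starting form. The first turn reaches a saddle point 14.8 kcal/mol above the start for molecule A, with 13.2 kcal/mol for the reverse step of molecule A. One starting conformer of each molecule was followed. The second minimum of molecule A sits 1.6 kcal/mol above the first. Now the geometry. The side of O5 of molecule A is held by C4 before the turn and by H3 after the turn. The dihedral angle O5-C7-N3-H3 of molecule A reads 68° at the transition state, against about 175° before the turn and about 10° after the turn. Before the turn the dihedral angle O5-C7-N3-C4 of molecule A is about 0°, at the transition state -63°, after the turn about 175°. At the saddle point C4 and H3 of molecule A straddle the carbonyl plane and lean toward O5. C7-N3 of molecule A reads 1.44 Å at the saddle, against 1.37 Å before the turn and 1.36 Å after the turn. What does the nitrogen do? The total of the bond angles around N3 of molecule A goes from 360° before the turn to about 340° at the transition state and to 359° after the turn. And the neighbouring bonds? C7-O5 of molecule A moves from 1.21 Å through 1.20 Å at the transition state to 1.21 Å. Before the turn C7-C1 of molecule A is 1.53 Å, at the transition state 1.51 Å, after the turn 1.53 Å. Then the phenyl ring. The group joined through N3-C4 of molecule A turns as well. At the saddle point the tilt about N3-C4, counted from flat, of molecule A comes to about 30°; it is about 5° before the turn and about 75° after the turn. The potential was trained to match ωB97M-V in def2-TZVPD. Same routine for the second drawing, where the climb gives a barrier of 20.5 kcal/mol for molecule B. The end of molecule B lies at 0.6 kcal/mol against the start, which counts as level. The side of O12 of molecule B is held by C10 before the turn and by H14 after the turn. At the saddle point the torsion O12-C13-N14-H14 of molecule B comes to 74°; it is about 180° before the turn and about 0° after the turn. The torsion angle O12-C13-N14-C10 of molecule B goes from about 0° before the turn to -56° in the transition state and to about 175° after the turn. At the saddle point C10 and H14 of molecule B straddle the carbonyl plane and lean toward O12. C13-N14 of molecule B is 1.35 Å before the turn, 1.44 Å at the saddle point and 1.36 Å after the turn. At the transition state the angle sum at N14 of molecule B comes to about 340°; it is 360° before the turn and 360° after the turn. C13-O12 of molecule B reads 1.20 Å at the saddle, against 1.22 Å before the turn and 1.22 Å after the turn. Before the turn C13-C15 of molecule B is 1.52 Å, at the transition state 1.53 Å, after the turn 1.53 Å. What about the ring nitrogen, two bonds along from C13? The distance H14···N11 of molecule B reads 3.6 Å in the transition structure, against 2.2 Å before the turn and 3.9 Å after the turn. The group joined through C13-C15 of molecule B turns as well. On the other side of the axis, the methylated ring joins in. The group joined through C10-N14 of molecule B turns as well. The tilt about C10-N14, counted from flat, of molecule B is about 10° before the turn, about 35° in the transition state and about 85° after the turn. Each molecule has a single located saddle point here, and others may exist. Now set the two climbs side by side. Molecule B has the higher barrier, 5.7 kcal/mol above that of molecule A. Read that gap with both drawings in hand. These molecules differ in more than the groups beside the axis.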